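On seeing `CC(C)(C)O[C@@:8](Oc1ccccc1)([N@@H+:5](Cc1ccc(O)cc1)[C@H]1CC[C@@H](CC(c2ccccc2)c2ccccc2)OC1)[O-:10].[nH:2]1cccc[c:7]1=[O:1]>>c1ccccc1C(C[C@@H]1CC[C@H]([N:5]([C@:8]([OH:10])(Oc2ccccc2)OC(C)(C)C)Cc2ccc(cc2)O)CO1)c1ccccc1.c1[c:7]([n:2]ccc1)[OH:1]`, the forecaster thought that the charge-separated substrate should be a very high-energy species and that the neutral pyridone would bridge its two charged ends. The step is a proton relay through 2-pyridone that turns a zwitterionic tetrahedral adduct into the neutral form. In the substrate, C8 carries a tert-butoxy group, a phenoxy group, the negatively charged O10 and the positively charged N5. N5 bears H5, a hydroxybenzyl group and a six-membered ring containing one oxygen, and that ring carries a side chain ending in two phenyl groups. The pyridone has H2 on N2 and the carbonyl oxygen O1 on C7. In the products the former H2 is bonded to O10, the former H5 is bonded to O1, and both molecules are neutral. Two bonds form, O10-H2 and H5-O1, and two break, N5-H5 and N2-H2.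

The forecaster argued that O10 would be an extremely strong base. It reasoned that N5 would be a poor base on a carbon bearing three oxygens. It thought that the proton on N5 would be unusually acidic. The forecaster expected both transfers to run strongly downhill. It pictured a single concerted but asynchronous event. The forecaster expected the barrier to be mainly the cost of compressing the relay ring and shifting charge through the pyridone. The forecaster judged the alkoxide to be the stronger driving force. It expected H2 to be the further advanced of the two protons at the transition state, with N2-H2 clearly stretched. The forecaster reasoned that H5 would be slightly less advanced but well engaged, because the ammonium should be acidic and O1 should gain basicity as the pyridone lost H2. The forming H5-O1 bond should therefore be clearly longer than a finished one.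

The question now is the height of the barrier. The geometries and energies were computed with the neural network potential OrbMol v2. Barriers start from the minimum at the start of the path, in gas-phase electronic energy, unless noted; at the start of the path the molecules lie together as one complex. The calculation arrives at a barrier of 7.0 kcal/mol. The blind guess of 3.0 kcal/mol for the barrier turned out 4.0 kcal/mol too low. A single initial conformer lies behind the barrier.

The saddle point itself comes next. Wiberg bond orders were computed with GFN2-xTB. The two bonds drawn as forming show a bond order of 0.67 for O10-H2 at the saddle and a bond order of 0.34 for H5-O1. The two drawn as breaking show a bond order of 0.54 for N5-H5 and a bond order of 0.18 for N2-H2. The carbon-oxygen bonds at the two receiving oxygens have a bond order of 1.07 for C8-O10 and a bond order of 1.31 for O1-C7.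

Distances give a second view of the same picture. The new bond on O10 appears with O10-H2 at 1.05 Å at the saddle point, against O10-H2 measuring 1.00 Å in the path's last minimum. On the substrate's nitrogen, the optimised structures give N5-H5 at 1.04 Å in the path's first minimum, against N5-H5 measuring 1.20 Å at the saddle point. The pyridone nitrogen has N2-H2 at 1.04 Å at the reactant end, against N2-H2 measuring 1.55 Å in the transition state. The guess of 1.30 Å for N2-H2 was 0.25 Å too short. Of the two breaking bonds, N2-H2 in the transition state, 1.55 Å, is longer than N5-H5, 1.20 Å. The remaining bond belongs to the oxygen of the pyridone, with H5-O1 measuring 1.00 Å at the product end, against H5-O1 measuring 1.32 Å at the saddle. The guess of 1.40 Å for H5-O1 lay 0.08 Å too long. The potential was built to copy ωB97M-V in def2-TZVPD. The energy of the saddle point was lowered by three tenths of a kcal/mol, a correction fitted to DFT on related steps.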